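`CC(=O)O/[CH:1]=[CH:7]\[CH:6]=[CH2:9].C[C:3]#[C:5]C#N`

An oxygen group sits directly on C1, a terminal carbon of the diene, while the alkyne carries a cyano group on C5 and a methyl group on C3. All three groups therefore stand on atoms that gain a bond. The acetoxy member is drawn as `CC(=O)O/[CH:1]=[CH:7]\[CH:6]=[CH2:9].C[C:3]#[C:5]C#N>>CC(=O)O[C@@H:1]1[CH:7]=[CH:6][CH2:9][C:3](C)=[C:5]1C#N`. Two bonds form, C9-C3 and C1-C5, and the product has a ring of six atoms: C1, C7, C6, C9, C3 and C5. C6-C7 rises to a double bond, C9-C6 drops to a single bond and C7-C1 drops to a single bond. C3-C5 is drawn triple in the alkyne and double in the product. The one change between the members lies on the oxygen at C1: the diene `C=C/C=C\OC(C)=O` has an acetyl group there, and the diene `C=C/C=C\OC` has a methyl group.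

From the structures alone, the forecaster reasoned that the alkyne would be the electron-poor partner and the oxygen-bearing diene the electron-rich one. It reasoned that the barrier would depend mainly on how strongly the oxygen pushes electron density into the diene. It judged the methoxy group to be the stronger donor, because the oxygen lone pair of the ester would be shared with the carbonyl. The methoxy diene should then have the higher-lying donor orbital, better matched to the low-lying acceptor orbital of the alkyne. The forecaster expected the methoxy diene to have the lower barrier, and it guessed the size of the gap as well.

Unless something else is named, an energy here is an electronic energy at ωB97M-V/def2-TZVP on geometries from B3LYP-D3(BJ)/def2-SVP in the gas phase and a barrier is counted from the separated molecules. The blind forecast that the methoxy member would have the lower barrier holds: the barrier in electronic energy above the separated molecules at ωB97M-V/def2-TZVP//B3LYP-D3(BJ)/def2-SVP in the gas phase for the acetoxy member, 27.3 kcal/mol, is higher than that for the methoxy member, 22.9 kcal/mol. On the size of the gap, the blind forecast of 2.5 kcal/mol for the gap by which the methoxy member would lie below the other, both barriers taken in electronic energy above the separated molecules at ωB97M-V/def2-TZVP//B3LYP-D3(BJ)/def2-SVP in the gas phase, came out 1.9 kcal/mol too small, which counts as a hit. Set side by side, the barrier in electronic energy above the separated molecules at ωB97M-V/def2-TZVP//B3LYP-D3(BJ)/def2-SVP in the gas phase of the acetoxy member lies 4.4 kcal/mol above that of the methoxy member.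

The transition states come next. The charges are IAO charges and the bond orders are of Wiberg's kind, in the IAO basis, at B3LYP-D3(BJ)/def2-SVP. The transition state is early in both members. The oxygen group stands on C1. The next bond to ask about is C1-C5. At the transition state of the methoxy member, C1-C5 is less advanced than C9-C3. Across the pair, the two members are about the same in the share of its change in bond order that C9-C3 has made, the share of its change in bond order that C1-C5 has made, the charge on C9 and the charge on C3, all at the transition state. At C1, the atom that bears the group, the charge on C1 at the transition state of the methoxy member, 0.12 e, is more positive than that at the transition state of the acetoxy member, 0.09 e. The other end of C1-C5 carries -0.15 e on C5 at the transition state of the methoxy member and -0.13 e on C5 at the transition state of the acetoxy member. For the products, the reaction energy in electronic energy between the separate, relaxed molecules of the two sides at ωB97M-V/def2-TZVP//B3LYP-D3(BJ)/def2-SVP in the gas phase for the methoxy member, -59.8 kcal/mol, is higher than that for the acetoxy member, -63.4 kcal/mol. One further pair of barriers remains: the barrier in electronic energy above the separated molecules at B3LYP-D3(BJ)/def2-SVP in the gas phase for the methoxy member, 16.6 kcal/mol, is lower than that for the acetoxy member, 21.2 kcal/mol.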